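`c1ccc([CH:1]=[N+:5]=[N-:2])cc1.NC(=O)[CH:4]=[CH2:8]`

At the saddle point the reacting atoms C1, N5, N2, C8 and C4 form a ring of five atoms, in the s-cis shape. Three of them come from `c1ccc([CH:1]=[N+:5]=[N-:2])cc1`, where C1 bears the phenyl group and a hydrogen, N5 carries the formal positive charge and the terminal N2 the negative one. The other two come from `NC(=O)[CH:4]=[CH2:8]`, in which C4 bears the amide group and C8 is the methylene end. To reach `NC(=O)[C@H:4]1[C@H:1](c2ccccc2)[N:5]=[N:2][CH2:8]1`, two bonds form: C1-C4 is a new bond between the two substituted carbons, and N2-C8 is a new bond between the terminal nitrogen and the methylene end. Inside the partners, C1-N5 drops to a single bond and C4-C8 drops to a single bond, while the formal charges on the two nitrogens vanish. The drawn product is a five-membered heterocycle with phenyl and amide groups on neighbouring carbons.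

The saddle point and the minima on both sides were optimised at B3LYP-D3(BJ)/def2-SVP in the gas phase; every other level enters as a single point on those geometries. How high is the barrier, and how does the answer depend on the level that is named with it? For what comes next, energies are given in electronic energy at B3LYP-D3(BJ)/def2-SVP in the gas phase, unless something else is named, and a barrier is counted from the separated molecules.

The shifts are taken with the levels ordered by name. Set against B3LYP-D3(BJ)/def2-SVP, B3LYP/6-31G(d)//B3LYP-D3(BJ)/def2-SVP raises the barrier, counted from the separated molecules, by 7.0 kcal/mol, both in electronic energy in the gas phase. Set against B3LYP-D3(BJ)/def2-SVP, B3LYP-D3(BJ)/def2-TZVP//B3LYP-D3(BJ)/def2-SVP raises the barrier, counted from the separated molecules, by 2.8 kcal/mol, both in electronic energy in the gas phase. Next come the two remaining levels. Set against B3LYP-D3(BJ)/def2-SVP, PBE0-D3(BJ)/def2-SVP//B3LYP-D3(BJ)/def2-SVP moves the barrier, counted from the separated molecules, by 1.0 kcal/mol, which counts as about the same, both in electronic energy in the gas phase. Set against B3LYP-D3(BJ)/def2-SVP, PBE0-D3(BJ)/def2-TZVP//B3LYP-D3(BJ)/def2-SVP moves the barrier, counted from the separated molecules, by 1.0 kcal/mol, which counts as about the same, both in electronic energy in the gas phase.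

The barriers themselves stand in the same sequence: with the saddle point and the minima on both sides kept as optimised at B3LYP-D3(BJ)/def2-SVP, the barrier in electronic energy above the separated molecules in the gas phase comes to 7.1 kcal/mol at B3LYP-D3(BJ)/def2-SVP, 14.1 kcal/mol at B3LYP/6-31G(d), 9.8 kcal/mol at B3LYP-D3(BJ)/def2-TZVP, 6.1 kcal/mol at PBE0-D3(BJ)/def2-SVP and 8.0 kcal/mol at PBE0-D3(BJ)/def2-TZVP.

What does the ring closure return once both new bonds are made? At the geometry's own level the calculation gives a reaction energy of -31.0 kcal/mol in electronic energy between the separate, relaxed molecules of the two sides at B3LYP-D3(BJ)/def2-SVP in the gas phase. The single points then yield a reaction energy of -26.7 kcal/mol in electronic energy between the separate, relaxed molecules of the two sides at B3LYP/6-31G(d)//B3LYP-D3(BJ)/def2-SVP in the gas phase, and a reaction energy of -26.3 kcal/mol in electronic energy between the separate, relaxed molecules of the two sides at B3LYP-D3(BJ)/def2-TZVP//B3LYP-D3(BJ)/def2-SVP in the gas phase. The two remaining levels provide a reaction energy of -39.4 kcal/mol in electronic energy between the separate, relaxed molecules of the two sides at PBE0-D3(BJ)/def2-SVP//B3LYP-D3(BJ)/def2-SVP in the gas phase and a reaction energy of -36.6 kcal/mol in electronic energy between the separate, relaxed molecules of the two sides at PBE0-D3(BJ)/def2-TZVP//B3LYP-D3(BJ)/def2-SVP in the gas phase.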